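Question: which bonds change in the step `CC/[N:8]=[C:1](\C)[N:5](C1CC1)[C:2](C)=O>>CC[N:8](/[C:1](C)=[N:5]/C1CC1)[C:2](C)=O`, what is its barrier, and what does that say for a next step of the class?

The bond C2-N8 has to be made and the bond C2-N5 has to be broken. The step drawn here, read from left to right, is a 1,3-shift of an acyl group between the two nitrogens of an amidine. In the reactant, C1 carries a methyl group and stands between the two nitrogens, with a double bond to N8 and a single bond to N5. N8 bears an ethyl group as its second neighbour. N5 has three neighbours: C1, a cyclopropyl group and the acyl carbon C2. C2 is the carbonyl carbon of an acetyl group, with a methyl group and a doubly bonded oxygen on it. In the product, the new bond C2-N8 gives N8 three neighbours: the ethyl group, the acetyl group and C1. C1-N8 drops to a single bond, N5-C1 rises to a double bond, and N5 now bears C1 and the cyclopropyl group alone.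

Electronic energies in the gas phase, barriers from the reactant at its lowest located minimum; both levels on geometries from B3LYP-D3(BJ)/def2-SVP. Between B3LYP-D3(BJ)/def2-SVP and B3LYP-D3(BJ)/def2-TZVP this step's barrier moves by +0.8 kcal/mol: from 29.9 kcal/mol to 30.7 kcal/mol. The class's own record, 76 steps computed alike: a median move of +0.2 kcal/mol, eight of ten from -0.5 kcal/mol to +1.0 kcal/mol: this step lies inside that span. A small median move, +0.2 kcal/mol: the allowance is what to mind; the barrier at B3LYP-D3(BJ)/def2-TZVP of a next step computed alike is estimated by its barrier at B3LYP-D3(BJ)/def2-SVP with the class's median added, give or take 0.8 kcal/mol: eight of ten or more of the counted steps lay inside. Taken as it is, this step's barrier at B3LYP-D3(BJ)/def2-SVP misses the one at B3LYP-D3(BJ)/def2-TZVP by 0.8 kcal/mol; the sum with the median, 30.1 kcal/mol, is 0.6 kcal/mol off, within the allowance. This step belongs to the 76 steps counted.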